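In `C[C:6]#[N+:5][S-:8].CO[C:4]#[CH:2]>>CO[c:4]1[s:8][n:5][c:6](C)[cH:2]1` two bonds have to be made and none is drawn as breaking: C6-C2 forms between the two molecules, and S8-C4 forms at the other end of each. One molecule reacts through a chain of three heavy atoms. Its C6 carries a methyl group and is triple-bonded to N5, which bears a positive charge, and N5 is joined to S8, which bears a negative charge. The other molecule is methoxyacetylene, a carbon-carbon triple bond with a hydrogen on C2 and a methoxy group, attached through its oxygen, on C4. The product has a new five-membered ring holding one sulfur, one nitrogen and three carbons. In that ring C6-N5 and C2-C4, each drawn triple in the reactants, are ring bonds. C2 now bears C6 beside its hydrogen, and C4 bears S8 beside the methoxy oxygen.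

39 reactions that we have computed ourselves make up a card (a summary in numbers, counted over reactions of one class) of this reaction's class: each is, as drawn, a 1,3-dipolar cycloaddition of a nitrile sulfide to an alkyne; they all pair a nitrile sulfide with a terminal alkyne; for each the path counted is the one that bonds the substituted carbon of the alkyne to the sulfur end of the dipole. The card's reactions differ from one another in the group on the nitrile sulfide's carbon and the group on the triple bond; in all else that is drawn they are alike. The level is ωB97M-V/def2-TZVP//B3LYP-D3(BJ)/def2-SVP in the gas phase, the energies are electronic, and a barrier counts from the separated molecules. Half of the card's barriers lie under 11.0 kcal/mol, half over it; the middle eight tenths reach from 9.1 kcal/mol to 11.8 kcal/mol. With each member left out in turn, the median of the others misses its barrier by 1.0 kcal/mol on the mean and comes within two kcal/mol for 90% of them. The other members' median gives this reaction 11.0 kcal/mol. The calculation on this reaction itself puts the barrier at 11.2 kcal/mol. The range of eight in ten of the card's barriers has this one inside it. The estimate stands 0.2 kcal/mol too low, which is smaller than the 1.0 kcal/mol that the card errs by on the mean. At the saddle point, for C6-C2 the card's middle eight tenths run from 2.22 Å to 2.34 Å, the card's estimate is 2.25 Å, the calculated length 2.35 Å; for S8-C4 the card's middle eight tenths run from 2.74 Å to 3.02 Å, the card's estimate is 2.88 Å, the calculated length 2.74 Å.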